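`c1cc([C@@H:6]([O:3][CH:1]=[CH2:5])[CH:4]=[CH2:8])ccn1`

A: Take the ring in which the bonds change: at the transition state the six reacting atoms C1, O3, C6, C4, C8 and C5 form a ring, and its shape is a boat. The reaction as drawn is `c1cc([C@@H:6]([O:3][CH:1]=[CH2:5])[CH:4]=[CH2:8])ccn1>>c1cc(/[CH:6]=[CH:4]/[CH2:8][CH2:5][CH:1]=[O:3])ccn1`.

B: Walk me through the reactant along those atoms.

A: As drawn it is an open chain: C5, C1, O3, C6, C4, C8. C5-C1 is a double bond, C1-O3, O3-C6 and C6-C4 are single bonds, and C4-C8 is a double bond. C5 and C8 are the two methylene ends. C6 carries one hydrogen and a ring with one nitrogen atom, joined through the carbon opposite that nitrogen, and it is a stereocentre.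

B: So a vinyl group on oxygen at one side and a vinyl group on C6 at the other. What has to happen to reach the product?

A: C5-C8 forms, joining the two methylene ends, and O3-C6 breaks, the middle bond of the chain. C1-O3 rises to a double bond. C6-C4 rises to a double bond, and C5-C1 and C4-C8 each drop to a single bond.

B: That is one bond made, one broken and four that change order, all in the same step. What does the product look like?

A: It is an open chain again, with C1 as the aldehyde carbon, C5 and C8 as two methylene groups in a row, and a trans double bond between C4 and C6. The nitrogen-bearing ring stays on C6, which is a stereocentre no more.

B: How high does the calculation put this transition state?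

A: Each number in a solvent rests on single points at the gas-phase geometries, in electronic energy at B3LYP-D3(BJ)/def2-SVP, and is set against the gas phase; the barrier is counted from the minimum at the reactant end of the path; up to 0.5 kcal/mol counts as about the same. In the calculation this step has a barrier of 27.3 kcal/mol in the gas phase.

B: In acetonitrile the conductor-like model lowers the barrier by 2.0 kcal/mol and SMD lowers it by 1.9 kcal/mol.

A: In toluene the conductor-like model lowers the barrier by 1.0 kcal/mol and SMD lowers it by 1.2 kcal/mol.

B: In the conductor-like model the barrier comes out 1.0 kcal/mol lower in acetonitrile than in toluene. And the charges on the reacting atoms?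

A: Charges are IAO charges. The labelled atoms are the six of the chain as drawn, C5, C1, O3, C6, C4 and C8, and at them C5-C8 forms, O3-C6 breaks, C1-O3 and C6-C4 rise to double bonds, and C5-C1 and C4-C8 drop to single bonds. At the transition state the labelled atoms bear about as much charge, signs aside, as at the reactant end of the path. Of every 100 steps computed alike whose labelled atoms bear about as much charge, signs aside, at the transition state, acetonitrile in the conductor-like model lowers the barrier in 51, leaves it about the same in 33 and raises it in 16: this step is one of the 51 with the lower barrier; in SMD acetonitrile lowers this step's barrier.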